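On seeing the two structures, the forecaster thought of an oxygen atom handed from a peroxy acid to a double bond in one cyclic motion. What has to be known before that thought can be tested? To begin with, who is who: partner A is `[CH2:2]=[CH:10]C=O`, which bears C2 and C10, and partner B is `C[C:7](=[O:5])[O:9][OH:1]`, which bears O1, O5, C7, H1 and O9. The drawn structures give the bookkeeping. C2-O1 forms and C10-O1 forms, so a three-membered ring closes in the product. O1-O9 breaks, O1-H1 breaks, and H1-O5 forms, so the second product leaves as the acid.

The forecaster reasoned that the transferred oxygen acts as an electrophile and that the formyl group would pull electron density out of the double bond. It reasoned that such an alkene should react reluctantly. The forecaster argued that joining two molecules into one ordered arrangement should add an entropic cost to the free energy of activation. For the geometry, the forecaster pictured the peroxide bond as only moderately stretched when the alkene begins to bind. It thought that the proton transfer would trail, with H1 still mostly on O1 and the new bond to O5 still long. The forecaster judged that both new carbon-oxygen bonds would be long yet partly made, and it concluded that the transition state would be central.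

Which of these questions can be put soonest? The geometry of the saddle point, in which the formyl group is s-trans to the reacting double bond. How far has the peroxide bond stretched? The optimised structures have O1-O9 at 1.43 Å at the reactant end of the path and O1-O9 at 1.81 Å at the transition state. On this bond, the forecast of 1.88 Å for O1-O9 was 0.07 Å too long, which counts as a hit. Where is the proton? The saddle point keeps O1-H1 at 1.02 Å and shows H1-O5 at 1.58 Å. The forecast of 1.55 Å for H1-O5 was 0.03 Å too short, which counts as a hit. And the two bonds from carbon to oxygen? Here C2-O1 at the transition state, 1.84 Å, is shorter than C10-O1, 2.23 Å.

Lengths alone do not say how much of each change is done. A convention is needed for that: the charges are IAO charges and the bond orders are of Wiberg's kind, in the IAO basis, at B3LYP-D3(BJ)/def2-SVP. By that measure C2-O1 stands at 48% of its change in bond order at the transition state, and O1-O9 stands at 45% of its change in bond order. For the second ring bond, C10-O1 stands at 27% of its change in bond order. For the proton's two bonds, H1-O5 stands at 16% of its change in bond order, and O1-H1 stands at 14% of its change in bond order. As for the sequence, along the path C2-O1 and O1-O9 change together, and along the path H1-O5 lags behind O1-O9. What does this amount to over all five bonds? In the calculation the several forming and breaking bonds have made 30% of their change in bond order on average at the transition state. As to its place on the path, the blind forecast that the transition state would be central does not hold: the transition state is early.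

Does charge pass between the two molecules? The computed charges say that partner A has given up 0.21 e of charge at the transition state.

What remains is the height, and a height means nothing until its convention is fixed: barriers are counted from the separated molecules; unless something else is named they are given in free energy (low modes after Grimme, 1 atm), in the gas phase, at ωB97M-V/def2-TZVP//B3LYP-D3(BJ)/def2-SVP. What does it cost to bring each molecule into shape? In the calculation the 2.9 kcal/mol of electronic energy to distort partner A, the 24.7 kcal/mol of electronic energy to distort partner B and the electronic interaction energy of -10.9 kcal/mol between them add up to the barrier of 16.7 kcal/mol in electronic energy above the separated molecules at B3LYP-D3(BJ)/def2-SVP in the gas phase. Does the medium matter to this number? By the continuum model, going from the gas phase to the SMD (solvation model based on density) continuum model of acetonitrile at B3LYP-D3(BJ)/def2-SVP, in electronic energy, moves the barrier, counted from the separated molecules, by 0.3 kcal/mol, which counts as about the same. Where does the reaction end? The two sides are separated by a reaction energy in free energy (low modes after Grimme, 1 atm) between the separate, relaxed molecules of the two sides at ωB97M-V/def2-TZVP//B3LYP-D3(BJ)/def2-SVP in the gas phase that comes to -44.8 kcal/mol. And the height itself? The saddle point stands at a barrier of 41.3 kcal/mol in free energy (low modes after Grimme, 1 atm) above the separated molecules at ωB97M-V/def2-TZVP//B3LYP-D3(BJ)/def2-SVP in the gas phase. Against that figure, the blind forecast of 30.0 kcal/mol for the barrier in free energy (low modes after Grimme, 1 atm) above the separated molecules at ωB97M-V/def2-TZVP//B3LYP-D3(BJ)/def2-SVP in the gas phase was 11.3 kcal/mol too low.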